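Look at the two structures with me, with nothing else to go on. The reactant is `[H]/N=C(/C=O)C(O)(O)C(N)=O` and the product is `[H]/N=C(\C(=O)O)C(O)C(N)=O`; with the labels on, the step is `[H]/N=C(/[CH:7]=[O:4])[C:1](O)([OH:5])[C:6](N)=O>>[H]/N=C(/[CH:7]([OH:4])[C:6](N)=O)[C:1](O)=[O:5]`. The forecaster thought at once of a carboxamide group that changes its place. C6, the carbon of that group, sits on C1, the carbon that carries two hydroxyl groups. C7 is the aldehyde carbon. C1 and C7 are both bonded to the same imine carbon.

What has to happen? C1-C6 breaks and C7-C6 forms. O5-H5 breaks and O4-H5 forms. C1 ends as the carbon of a carboxylic acid group and C7 as a carbon bearing a hydroxyl group.

How did the forecaster get from there to a barrier? The forecaster pictured the proton passing from O5 to O4 in a six-membered cyclic arrangement, and it thought that this part would be geometrically comfortable. The forecaster reasoned that the carbon migration would be the costly part, since a carbon-carbon single bond would have to break while the new one is only partly made. It thought that the imine link between C1 and C7 would give only limited electronic help. The forecaster concluded that the gas-phase barrier should be high.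

Where would the transition state lie? The forecaster reasoned that the change of a diol carbon and an aldehyde into an acid and an alcohol should release energy, so that the transition state should not be late. It reasoned that a high barrier would still go with advanced reorganisation of the heavy atoms, so it guessed a central transition state. For the proton, the forecaster expected O5-H5 to be moderately stretched and O4-H5 to be somewhat longer than that. It thought that the proton would lag slightly behind the carbon reorganisation, and that the two oxygens would share it fairly evenly.

Now to the calculation, beginning with the geometry. At the saddle point the reacting atoms form a ring of six atoms. Take the bond that the proton leaves. It starts with O5-H5 at 0.97 Å at the reactant end of the path, and the optimised saddle point has O5-H5 at 1.06 Å at the transition state. The forecast of 1.15 Å for O5-H5 is 0.09 Å longer than the calculated value and counts as a hit. And the bond that the proton makes? The same structure has O4-H5 at 1.45 Å. On that distance, the forecast of 1.30 Å for O4-H5 is 0.15 Å shorter than the calculated value and counts as a hit. Even so, the two oxygens share the proton less evenly than the forecaster expected: it stays closer to O5.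

What of the two carbon-carbon distances? You find C1-C6 at 2.39 Å and C7-C6 at 2.40 Å.

How high is the climb? A word on conventions: energies are given in electronic energy at ωB97M-V/def2-TZVP//B3LYP-D3(BJ)/def2-SVP in the gas phase, unless something else is named, and a barrier is counted from the minimum at the reactant end of the path. The computed path leads over a barrier in electronic energy above the minimum at the reactant end of the path at ωB97M-V/def2-TZVP//B3LYP-D3(BJ)/def2-SVP in the gas phase that comes to 54.6 kcal/mol. For this number, the blind forecast of 38.0 kcal/mol for the barrier in electronic energy above the minimum at the reactant end of the path at ωB97M-V/def2-TZVP//B3LYP-D3(BJ)/def2-SVP in the gas phase lies 16.6 kcal/mol under the calculated value. The far side of the path closes with a reaction energy in electronic energy between the minima at the two ends of the path at ωB97M-V/def2-TZVP//B3LYP-D3(BJ)/def2-SVP in the gas phase that comes to -11.3 kcal/mol.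

How far has each bond come at the top? You need one definition here: the charges are IAO charges and the bond orders are of Wiberg's kind, in the IAO basis, at B3LYP-D3(BJ)/def2-SVP. Among the carbon-carbon bonds, C1-C6 has covered 82% of the way to its product bond order at the transition state, while C7-C6 has covered 20% of the way to its product bond order. For the proton, O5-H5 has covered 29% of the way to its product bond order and O4-H5 has covered 28% of the way to its product bond order. On average the four forming and breaking bonds stand at 40% of their change in bond order. As for the place of the saddle point on the path, the blind forecast that the transition state would be central does not hold: the transition state is early.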